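`O=[N+]([O-])[C@@H]1C[C@@H:3]2[CH:2]=[CH:9][C@H:4]1[C:7](=O)[O:8]2`

The first thing a forecaster would fix on in these structures is the bridge of C7 and O8 that spans a six-membered carbon ring. The reaction as drawn is `O=[N+]([O-])[C@@H]1C[C@@H:3]2[CH:2]=[CH:9][C@H:4]1[C:7](=O)[O:8]2>>O=[C:7]=[O:8].O=[N+]([O-])[C@@H]1C[CH:3]=[CH:2][CH:9]=[CH:4]1`. The step drawn here, read from left to right, is a retro-Diels-Alder loss of carbon dioxide from the bicyclic adduct of a 2-pyrone and an alkene.

Read atom by atom, the ring runs from C3 through C2 and C9 to C4, then through the carbon that bears the nitro group and a methylene carbon back to C3. C2 and C9 share the one double bond of the ring. C7 is the carbonyl carbon of the bridge and is bonded to C4, and O8 joins C7 to C3. The nitro-bearing carbon is a direct neighbour of C4. Two bonds break, C4-C7 and C3-O8. C7 and O8 leave as `O=[C:7]=[O:8]`. In that molecule O8-C7 rises to a double bond. The ring remains as `O=[N+]([O-])[C@H]1[CH:4]=[CH:9][CH:2]=[CH:3]C1`. In it C9-C2 drops to a single bond, and C2-C3 and C4-C9 each rise to a double bond.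

What could be said of the saddle point from the drawing alone? The forecaster reasoned that carbon dioxide was a very stable small molecule and that a conjugated diene would add to the gain. It reasoned that a product side so stabilised should put the transition state before the midpoint of the bond-breaking coordinate. The allylic delocalization still to be built in the ring should keep that point from coming very early. The forecaster concluded that the transition state would be central.

The forecaster argued that the two breaking bonds should stretch unequally. It reasoned that cleavage of C3-O8 should leave positive character at C3 for the neighbouring alkene to relieve. The carboxylate-like fragment could carry the negative character on oxygen. C3-O8 was expected to be noticeably more extended than C4-C7 at the transition state.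

The forecaster judged that the nitro group lay outside the conjugating system of the diene being formed. The forecaster mistakenly held that this group should mildly disfavor electron density building up on the carbon end of C4-C7, when in fact an electron-withdrawing nitro group stabilises nearby electron density. On the forecaster's reasoning, the group's effect on the barrier should be small, perhaps a slight increase.

In the calculation the path starts with C4-C7 measuring 1.53 Å at the reactant end of the path and C3-O8 measuring 1.45 Å. The saddle point of this path carries a single imaginary frequency of 517i cm-1. Of the stretching of the two breaking bonds in the imaginary mode, C4-C7 makes up 61%. Turning to the carbon-carbon bond, the optimised structure has C4-C7 measuring 1.80 Å at the transition state, and the forecast of 2.02 Å for C4-C7 came out 0.22 Å too long. Its partner in the bridge is the carbon-oxygen bond, with C3-O8 measuring 2.18 Å; the forecast of 2.20 Å for C3-O8 came out 0.02 Å too long, which counts as a hit.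

How far have the bonds come at this point? Charges are IAO charges and bond orders are Wiberg bond orders in the IAO basis, at B3LYP-D3(BJ)/def2-SVP. The saddle point has a bond order of 0.58 for C4-C7 at the transition state and a bond order of 0.27 for C3-O8. C4-C7 has made 37% of its change in bond order, and C3-O8 has made 70% of its change in bond order. The two breaking bonds have made 54% of their change in bond order on average. The blind forecast that the transition state would be central holds: the transition state is central. At the transition state, C3-O8 is further along than C4-C7, and along the path C3-O8 changes before C4-C7. The path has a single stage. In the six-membered ring the same structure has a bond order of 1.25 for C4-C9 at the transition state, a bond order of 1.42 for C2-C3 and a bond order of 1.47 for C9-C2. The departing fragment shows a bond order of 1.51 for O8-C7.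

What remains is the energy of the step. Here the level is ωB97M-V/def2-TZVP//B3LYP-D3(BJ)/def2-SVP in the gas phase, energies are told in electronic energy and a barrier is measured from the minimum at the reactant end of the path, save where something else is named. Between the two ends of the path the calculation places a reaction energy that comes to -6.8 kcal/mol in electronic energy between the minima at the two ends of the path at ωB97M-V/def2-TZVP//B3LYP-D3(BJ)/def2-SVP in the gas phase. The climb to the saddle point comes out as a barrier that comes to 37.5 kcal/mol in electronic energy above the minimum at the reactant end of the path at ωB97M-V/def2-TZVP//B3LYP-D3(BJ)/def2-SVP in the gas phase. The blind forecast of 31.0 kcal/mol for the barrier in electronic energy above the minimum at the reactant end of the path at ωB97M-V/def2-TZVP//B3LYP-D3(BJ)/def2-SVP in the gas phase came out 6.5 kcal/mol too low.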